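What does the step `C[CH:7](O)[C:9](C)(O)[NH:8][CH2:6]N>>C[C-:9](O)/[NH+:8]=[CH:6]\N.C[CH2:7]O` do to its atoms, and how high is its barrier?

The bond to make is C7-H6, a new bond; C9-C7 breaks and C6-H6 breaks in the same step. The steps of its class are taken from two public data sets and computed anew: those in which the same pattern of bonds between the same elements forms, breaks and changes in order.

Look at the reactant, `C[CH:7](O)[C:9](C)(O)[NH:8][CH2:6]N`, an open chain with no ring, two hydroxyl groups and two nitrogens. C7 carries a methyl group, a hydroxyl group and one hydrogen, and it is joined to C9. C9 has no hydrogen: it bears a methyl group, a hydroxyl group, C7 and N8. N8 has one hydrogen and links C9 to C6. C6 bears an amino group, H6 and one further hydrogen. Along the chain, C7 lies three bonds from C6, through C9 and N8, and H6 starts on C6.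

The step gives two molecules, `C[C-:9](O)/[NH+:8]=[CH:6]\N` and `C[CH2:7]O`. The second is ethanol: C7 has kept its methyl group, its hydroxyl group and its hydrogen, and it bears the former H6 in place of C9. In the first, C9 carries a formal minus charge and keeps its methyl group, its hydroxyl group and N8. N8 keeps its hydrogen and carries a formal plus charge and a new double bond to C6, and C6 is left with its amino group and one hydrogen.

Gas phase, electronic energies, barriers from the minimum at the reactant end of the path; the geometries come from B3LYP-D3(BJ)/def2-SVP. The barrier of this step: 90.1 kcal/mol at M06-2X/def2-TZVP; 90.6 kcal/mol at ωB97M-V/def2-TZVP; the move, +0.5 kcal/mol. The 79 steps of its class computed alike show +0.4 kcal/mol in the median for that change, eight of ten between -0.1 kcal/mol and +0.8 kcal/mol: this step lies inside that span. The class's median move, +0.4 kcal/mol, is small: what counts on a next step of this class computed alike is the allowance: the barrier at M06-2X/def2-TZVP with the median added came within 0.5 kcal/mol of the barrier at ωB97M-V/def2-TZVP in eight of ten or more of these steps. On this step itself 90.1 kcal/mol with the median added gives 90.5 kcal/mol, 0.1 kcal/mol from the 90.6 kcal/mol at ωB97M-V/def2-TZVP: within that allowance; with nothing added the two barriers lie 0.5 kcal/mol apart; this step is one of the 79 steps counted.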